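Trust nothing yet and begin at the reactant end, where two separate molecules stand as drawn: `COC(OC)[S@:8](C)=O` and `C[C:1](=[O:5])[O:7][OH:3]`. The step to be tested is `COC(OC)[S@:8](C)=O.C[C:1](=[O:5])[O:7][OH:3]>>COC(OC)[S@:8](C)(=O)=[O:3].C[C:1]([OH:5])=[O:7]`. As drawn, from left to right, this step is an oxidation of a sulfoxide to a sulfone by a peracid.

Check the drawing atom by atom. In the first molecule S8 carries a methyl group, one doubly bonded oxygen and a carbon that bears two methoxy groups. In the second molecule C1 carries a methyl group and is doubly bonded to O5 and singly bonded to O7; O7 is joined to O3, and O3 holds H3. Now compare the two sides. On the right O3 stands on S8, which then has two doubly bonded oxygens, and the former H3 stands on O5. So S8-O3 forms and H3-O5 forms, while O3-H3 breaks and O3-O7 breaks. Two bonds form and two break. O3 is the atom that changes partners: O7 and H3 on the left, S8 on the right. At C1, C1-O5 drops to a single bond and O7-C1 rises to a double bond.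

The drawing states what changes and leaves open when, and how high the climb is. A sceptic fixes the terms before asking. By bond order is meant the Wiberg bond order in the IAO basis. Unless something else is named, an energy here is an electronic energy at B3LYP-D3(BJ)/def2-SVP in the gas phase, and a barrier is counted from the complex of the two partners.

Where on the way does the transition state lie? The transition state comes at 35% of the stretch of the path in which the bonds change. What is O3 bound to at that point, and how strongly? 35% into the stretch of the path in which the bonds change, the electronic energy at B3LYP-D3(BJ)/def2-SVP in the gas phase stands at 11.1 kcal/mol above the complex of the two partners; S8-O3 is 2.15 Å long (bond order 0.33), H3-O5 is 1.69 Å long (0.13), O3-H3 is 1.00 Å long (0.73), O3-O7 is 1.80 Å long (0.52). Which has gone further there, O3-O7 or S8-O3? At the transition state, O3-O7 is further along than S8-O3. And O3-H3, measured against O3-O7? At the transition state, O3-O7 is further along than O3-H3. How high does this saddle point stand? The climb comes out as a barrier of 11.1 kcal/mol in electronic energy above the complex of the two partners at B3LYP-D3(BJ)/def2-SVP in the gas phase. A second calculation gives a barrier of 22.2 kcal/mol in electronic energy above the complex of the two partners at ωB97M-V/def2-TZVP//B3LYP-D3(BJ)/def2-SVP in the gas phase. How far have the bonds come there on average? Judged by how far the bond changes have come at the transition state, 23% on average (under 40% early, over 60% late), the transition state is early; the per cent of the stretch says where it lies on the way, which is another measure.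

Do these bonds change together or one after the other? Along the path O3-O7 changes before S8-O3, and along the path O3-H3 lags behind S8-O3. Along the path the bonds change in one stage. Does H3 leave O3 apart from its arrival at O5? Along the path H3-O5 and O3-H3 change together.

Which oxygen holds H3 at the next point worth checking, and what has become of S8-O3? 99% into the stretch of the path in which the bonds change, the electronic energy at B3LYP-D3(BJ)/def2-SVP in the gas phase stands at 31.0 kcal/mol below the complex of the two partners; S8-O3 is 1.63 Å long (bond order 1.00), H3-O5 is 1.03 Å long (0.68), O3-H3 is 1.58 Å long (0.17), O3-O7 is 2.34 Å long (0.02). The point at 99% of that stretch is not the path's end: its energy stands 32.5 kcal/mol above the minimum at the product end of the path. The step carries a -63.5 kcal/mol reaction energy in electronic energy between the minima at the two ends of the path at B3LYP-D3(BJ)/def2-SVP in the gas phase. Oxidised sulfur needs a larger basis than def2-SVP. With the geometries unchanged, a better level, ωB97M-V/def2-TZVP, gives this step a reaction energy of -76.0 kcal/mol.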